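What does a reader see on meeting `O=[CH:5][C:3]#[C:8][C:2]#[CH:1]` beside `O=[C:5]=[C:3]=[C:8]=[C:2]=[CH2:1]`? The forecaster thought of a hydrogen shift within one molecule. As drawn, C5-H5 breaks and C1-H5 forms, and the reacting atoms make a ring of six atoms at the transition state. The remaining changes lie in the carbon chain between C5 and C1.

What would such a shift cost? The forecaster reasoned that the two triple bonds hold the chain in a rigid straight line. It reasoned that the chain would have to bend at both alkyne units to bring the hydrogen to the terminal carbon. Bending such carbons was expected to be expensive, so the forecaster expected a very high barrier. Where would the hydrogen stand? The forecaster assumed a step with an energy change close to zero, and it expected the cost to come from the bending of the chain. The hydrogen should then be shared almost equally between the two carbons, and the forming bond was expected to be slightly longer than the breaking one. The forecaster concluded that the transition state would be central.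

What has to be known to test this? To begin with, the geometry. The calculation gives C5-H5 at 1.11 Å in the reactant as the data set optimised it and C1-H5 at 1.10 Å in the product as the data set optimised it. Between these two pictures stands the saddle point, where the calculation gives 1.51 Å for C1-H5 and 1.42 Å for C5-H5 at the transition state.

Lengths alone say nothing about shares of bonding, and for those a definition is needed: charges are IAO charges and bond orders are Wiberg bond orders in the IAO basis, at B3LYP-D3(BJ)/def2-SVP on the data set's geometries. With that in hand the calculation gives C5-H5 with a bond order of 0.49 at the transition state and C1-H5 with a bond order of 0.40. On how far each has come: C5-H5 stands at 45% of its change in bond order, and C1-H5 stands at 43% of its change in bond order. What of the chain? There the calculation gives C5-C3 with a bond order of 1.23, C3-C8 with a bond order of 2.15 and C8-C2 with a bond order of 1.57. The bond at the terminal carbon completes the set, with C2-C1 with a bond order of 2.25. Does the hydrogen carry charge? The calculation gives 0.12 e on H5 in the reactant as the data set optimised it and 0.08 e on H5 at the transition state.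

How high is the saddle point? A convention comes before any energy: barriers are counted from the reactant as the data set optimised it; unless something else is named they are given in electronic energy, in the gas phase, at B97-D3/def2-mSVP. The energies at B97-D3/def2-mSVP are those of the data set of Grambow, Pattanaik and Green; the set checked that the motion of the imaginary mode fits the bonds that change and reports no path followed down from the saddle point; bond orders, charges and any energy named at B3LYP-D3(BJ)/def2-SVP are ours, on the data set's geometries. The calculation gives a barrier of 60.0 kcal/mol in electronic energy at B97-D3/def2-mSVP in the gas phase (above the reactant as the data set optimised it). For the two sides it gives a reaction energy of -13.4 kcal/mol in electronic energy at B97-D3/def2-mSVP in the gas phase (between the two sides as the data set optimised them). For the way back it gives a 73.5 kcal/mol reverse barrier in electronic energy at B97-D3/def2-mSVP in the gas phase (above the product as the data set optimised it).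

Now the guesses, one at a time. On the height: the blind forecast of 60.0 kcal/mol for the barrier in electronic energy at B97-D3/def2-mSVP in the gas phase (above the reactant as the data set optimised it) came out exactly right, which counts as a hit. On the forming bond: the blind forecast of 1.45 Å for C1-H5 at the transition state came out 0.06 Å too short, which counts as a hit. On the breaking bond: the forecast of 1.40 Å for C5-H5 came out 0.02 Å too short, which counts as a hit. On the character of the saddle point: the blind forecast that the transition state would be central holds: this is a central transition state. A second calculation, at the more reliable ωB97M-V/def2-TZVP//B3LYP-D3(BJ)/def2-SVP, gives this step a forward barrier of 72.0 kcal/mol and a reaction energy of -1.3 kcal/mol.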